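How high is the barrier of this step, and how close can somebody come who has only the drawing to go on?

Let us begin with what the forecaster could see. It had the two structures, the list of bonds that change, the level and the medium, and it had no number from any calculation. The step as drawn is `CC/[N:7]=[CH:8]/[CH:5]=[CH:3]\[O:6][SiH:9](C)C>>CC[N:7](/[CH:8]=[CH:5]\[CH:3]=[O:6])[SiH:9](C)C`.

The step drawn here, read from left to right, is a 1,5-shift of a silyl group from oxygen to nitrogen.

Now read the drawing with me, atom by atom. On the left, Si9 carries a hydrogen and two methyl groups and is bonded to O6. O6 is bonded to C3, C3 is double-bonded to C5, C5 is bonded to C8, and C8 is double-bonded to N7, which carries the ethyl group. On the right, Si9 sits on N7 beside that ethyl group, and O6 has become a carbonyl oxygen at the end of the chain. So N7-Si9 forms and O6-Si9 breaks. Along the chain, C3-O6 rises to a double bond, C8-C5 rises to a double bond, N7-C8 drops to a single bond, and C5-C3 drops to a single bond. The drawing stops there: it gives bonds, and it gives no energies or distances.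

From here the forecaster had to reason. The forecaster pictured silicon passing through a five-coordinate arrangement with oxygen and nitrogen at the two apical positions. The forecaster reasoned that the barrier would be set mainly by the cost of stretching the strong silicon-oxygen bond and bending the chain into a planar ring. The forecaster then guessed a figure for the barrier from those two costs. A nearly symmetric silicon should have both of its apical bonds stretched. The forecaster reasoned that the oxygen-silicon bond would lag a little because it would be the stronger bond. The nitrogen-silicon distance was expected to be a bit longer than the oxygen-silicon distance. The forecaster concluded that both bonds would be about equally far along, and that the transition state would be central.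

Now to the calculation, one bond at a time. Silicon starts out on oxygen, with an O6-Si9 distance of 1.71 Å at the reactant end of the path. The bond being given up then stands at an O6-Si9 distance of 1.86 Å at the transition state. The forecast of 1.98 Å for O6-Si9 is 0.12 Å longer than the calculated value and counts as a hit.

Turning to the incoming nitrogen, the optimised structure has an N7-Si9 distance of 2.05 Å. The forecast of 2.15 Å for N7-Si9 is 0.10 Å longer than the calculated value and counts as a hit. The finished bond shows an N7-Si9 distance of 1.84 Å at the product end of the path.

A second measure helps here. By bond order is meant the Wiberg bond order in the IAO basis, by charge the IAO charge. The two bonds at silicon show a bond order of 0.49 for N7-Si9 at the transition state and a bond order of 0.50 for O6-Si9. The chain has its own share of the change, with a bond order of 1.27 for C8-C5 and a bond order of 1.34 for C3-O6. Its other two bonds stand at a bond order of 1.61 for N7-C8 and a bond order of 1.49 for C5-C3. Counted as progress, N7-Si9 stands at 63% of its change in bond order, and O6-Si9 stands at 37% of its change in bond order. That puts N7-Si9 further ahead of O6-Si9 than in the blind forecast, which had both bonds about equally far along. On average the two forming and breaking bonds stand at 50% of their change in bond order. The blind forecast that the transition state would be central holds: this is a central transition state.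

The charges can be followed as well. O6 has -0.54 e on O6 at the reactant end of the path and then -0.48 e on O6 at the transition state. Si9 has 1.15 e on Si9 at the reactant end of the path and then 1.08 e on Si9 at the transition state.

That leaves the height of the climb, and here the convention matters. What follows is electronic energy at B3LYP-D3(BJ)/def2-SVP in the gas phase wherever nothing else is named, with each barrier counted from the minimum at the reactant end of the path. The step as a whole comes with a -1.6 kcal/mol reaction energy in electronic energy between the minima at the two ends of the path at B3LYP-D3(BJ)/def2-SVP in the gas phase. One further functional yields a barrier of 4.1 kcal/mol in electronic energy above the minimum at the reactant end of the path at M06-2X/6-311+G(d,p)//B3LYP-D3(BJ)/def2-SVP in the gas phase. A second one has a barrier of 1.2 kcal/mol in electronic energy above the minimum at the reactant end of the path at PBE0-D3(BJ)/def2-SVP//B3LYP-D3(BJ)/def2-SVP in the gas phase. A third comes to a barrier of 3.4 kcal/mol in electronic energy above the minimum at the reactant end of the path at ωB97M-V/def2-TZVP//B3LYP-D3(BJ)/def2-SVP in the gas phase. A continuum medium can be tried too. Going from the gas phase to the SMD (solvation model based on density) continuum model of acetonitrile at B3LYP-D3(BJ)/def2-SVP, in electronic energy, lowers the barrier, counted from the reactant at its lowest located minimum, by 1.5 kcal/mol. Going from the gas phase to the SMD (solvation model based on density) continuum model of toluene at B3LYP-D3(BJ)/def2-SVP, in electronic energy, moves the barrier, counted from the reactant at its lowest located minimum, by 0.6 kcal/mol, which counts as about the same. The climb itself comes to a barrier of 3.5 kcal/mol in electronic energy above the minimum at the reactant end of the path at B3LYP-D3(BJ)/def2-SVP in the gas phase. The blind forecast of 24.0 kcal/mol for the barrier in electronic energy above the minimum at the reactant end of the path at B3LYP-D3(BJ)/def2-SVP in the gas phase lies 20.5 kcal/mol over the calculated value.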